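Bonds to make and break, by atom label, in `CC[C:3]#[N+:9][O-:5].COC(=O)[C:7](CO)=[CH2:4]>>CC[C:3]1=[N:9][O:5][C@:7](CO)(C(=O)OC)[CH2:4]1`: C3-C4 and O5-C7 are the new ones, and nothing gets cut outright: every pair of atoms bonded on the left stays bonded on the right. Now the pieces one at a time. The left-hand molecule, `CC[C:3]#[N+:9][O-:5]`, has an ethyl group on C3, C3 triple-bonded to N9, and N9 singly bonded to O5, with a formal plus on N9 and a formal minus on O5. So it is a nitrile oxide, and its two ends, C3 and O5, are the atoms that pick up new bonds. The other molecule, `[CH2:4]=[C:7](CO)C(=O)OC`, has C7 carrying the ester group and the hydroxymethyl group, and C7 is double-bonded to C4, a bare methylene end. The pairing to keep straight: C3 goes to the methylene end C4, and O5 goes to the substituted carbon C7. That gives `CC[C:3]1=[N:9][O:5][C@:7](CO)(C(=O)OC)[CH2:4]1`. Ring check: walk C3, N9, O5, C7, C4 and back to C3, and that is a five-membered ring as drawn, closed by the two new bonds. Bookkeeping on the drawn structures: three pi bonds on the left become one pi bond and two new sigma bonds on the right, and the one pi bond left is between C3 and N9. N9-O5 is drawn single on both sides. The formal charges are gone in the product. C7 starts with three neighbours and ends with four, and its configuration is drawn as defined. The ethyl, ester and hydroxymethyl groups are spectators as drawn. All of this is one step: at the saddle point the reacting atoms C3, C4, C7, O5 and N9 form a ring of five atoms, and the ester carbonyl group is s-trans to the reacting C4-C7 double bond.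

No structure was relaxed in a solvent: each number there rests on single points at the gas-phase geometries and is set against the gas phase; energies are electronic, at B3LYP-D3(BJ)/def2-SVP, the barrier counted from the complex of the two partners; 0.5 kcal/mol or less counts as about the same. For this step the calculation finds a barrier of 12.3 kcal/mol in the gas phase. With the conductor-like model, acetonitrile raises the barrier by 0.5 kcal/mol; toluene raises it by 0.2 kcal/mol: both count as about the same as in the gas phase. With SMD, acetonitrile raises the barrier by 0.6 kcal/mol; toluene raises it by 0.6 kcal/mol. Which of the two continuum models is used, the conductor-like one or SMD, moves the barrier by no more than 0.5 kcal/mol for either solvent. By charge is meant the IAO charge. The labelled atoms are C3, N9 and O5 of the nitrile oxide and C4 and C7 of the alkene; at them C3-C4 and O5-C7 form, C3-N9 drops to a double bond and C4-C7 drops to a single bond. Signs aside, the labelled atoms bear 0.12 e less charge at the transition state than at the reactant end of the path. Take 100 steps computed alike whose labelled atoms bear over 0.10 e less charge, signs aside, at the transition state: acetonitrile in the conductor-like model lowers the barrier in 30 of them, leaves it about the same in 35 and raises it in 35; this step is among the 35 with about the same barrier; in SMD acetonitrile raises this step's barrier.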